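Take the neighbours of the biaryl bond before anything else: a pyrrolidinone hangs from the benzene ring at the carbon beside that bond, and across it lies a benzothiophene, attached through the thiophene carbon next to the ring fusion. Here is the whole molecule: `C1(=O)C[C@H:10](CN1C)[c:3]1ccc([cH:2][c:1]1-[c:6]1[cH:9]sc2ccc[cH:8][c:4]12)S(N(CC)CC)(=O)=O` A neural network potential named OrbMol v2 yielded both energies and geometries. The benzene ring also carries a diethylsulfonamide, bonded at the carbon next to C2, on the edge away from the pyrrolidinone. The pyrrolidinone joins through the ring carbon holding H10, a stereocentre, and its lactam nitrogen bears a methyl. No bond forms or breaks in this step, and start and end are drawn alike. The moving part is the single bond C1-C6, which joins the benzene ring to the thiophene ring. The step is a rotation about the bond that joins two aromatic rings, by way of the flat form. Of the four atoms beside the axis, C2 bears a hydrogen, C3 bears a branched alkyl carbon, C9 bears a hydrogen and C4 belongs to a fused ring. Going through the plane brings C3 past C9 and C2 past C4.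

The drawing leaves several things open. How do the ring planes sit at each stage? What becomes of C1-C6 and of the angle at C1 on the way through? Which hydrogens meet on each edge? What does the passage cost, and where does it end on the energy scale?

Now the shape, point by point. The angle between the two ring planes goes from about 70° before the turn to 1° in the transition structure and to about 65° after the turn. The torsion angle C3-C1-C6-C4 measures 177° at the transition state. Before the turn C1-C6 is 1.48 Å, at the saddle point 1.50 Å, after the turn 1.48 Å. Before the turn the angle C2-C1-C6 is 119°, at the saddle point 118°, after the turn 118°. Turn next to the hydrogens, as the pyrrolidinone carbon carries H10 toward the thiophene hydrogen H9. On the edge where C3 faces C9, the closest contact at the transition state is H10···H9 at 1.81 Å. The opposite edge holds aromatic hydrogens alone. At the transition state, where C2 meets C4, H2···H8 is down to 1.61 Å.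

Now the energies. Gas-phase electronic energy is meant, measured from the starting minimum. The passage costs a barrier of 15.1 kcal/mol. A single initial conformer lies behind the barrier. The step ends 1.0 kcal/mol above its start. The potential mimics ωB97M-V in def2-TZVPD. The minimum after the turn faces a return barrier of 14.1 kcal/mol. Only this passage was computed, not the one that brings C3 past C4.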